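Let us start with what the forecaster could see and what it could not. It sees the structures, the bonds that change, the level, the medium and the question asked; it sees no number from the calculation. We draw the step on the board: `O=[N+]([O-])c1ccc(-c2ccc(-[c:6]3[o:3][c:1](=O)[s:2][n:4]3)cc2)cc1>>O=[C:1]=[O:3].O=[N+]([O-])c1ccc(-c2ccc([C:6]#[N+:4][S-:2])cc2)cc1`. The step drawn here, read from left to right, is a loss of carbon dioxide from a 1,3,4-oxathiazol-2-one to a nitrile sulfide.

Take a moment with the drawing. The ring on the left has five atoms, and going around it we meet C6, O3, C1, S2 and N4. C1 carries the carbonyl oxygen outside the ring, and C6 carries a biphenyl unit with a nitro group at its end. On the right, C1 and O3 leave as carbon dioxide, while C6, N4 and S2 stay on the biphenyl unit as a chain. In that chain N4 bears a formal plus charge and S2 a formal minus charge. Two bonds break, C6-O3 and S2-C1.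

Now we follow the forecaster's reasoning. The forecaster reasoned that S2-C1 would be the weaker bond of the two. It expected a soft, polarizable sulfur to let go cheaply, and it expected that bond to be the more stretched one at the transition state. The forecaster thought C6-O3 would be stronger as a bond between two first-row atoms, and it expected that bond to stretch less. The forecaster pictured a very stable leaving molecule paired with a high-energy dipole, so the transition state should be central. The forecaster expected conjugation of the aryl ring with C6 to ease the opening a little. It reasoned that these rings would be reluctant to fragment, and it guessed its barrier from that.

We turn to the calculation. What follows is free energy (low modes after Grimme, 1 M) at ωB97M-V/def2-TZVP on geometries from B3LYP-D3(BJ)/def2-SVP in the gas phase wherever nothing else is named, with each barrier counted from the minimum at the reactant end of the path. For this step the calculation gives a barrier of 39.2 kcal/mol in free energy (low modes after Grimme, 1 M) above the minimum at the reactant end of the path at ωB97M-V/def2-TZVP//B3LYP-D3(BJ)/def2-SVP in the gas phase. The blind forecast of 31.0 kcal/mol for the barrier in free energy (low modes after Grimme, 1 M) above the minimum at the reactant end of the path at ωB97M-V/def2-TZVP//B3LYP-D3(BJ)/def2-SVP in the gas phase lies 8.2 kcal/mol under the calculated value. Across the whole step we note a reaction energy of 13.4 kcal/mol in free energy (low modes after Grimme, 1 M) between the minima at the two ends of the path at ωB97M-V/def2-TZVP//B3LYP-D3(BJ)/def2-SVP in the gas phase.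

Next come the two ring bonds, one at a time. On the board goes C6-O3 at 1.37 Å at the reactant end of the path, then C6-O3 at 2.04 Å at the transition state. The forecast of 1.95 Å for C6-O3 is 0.09 Å shorter than the calculated value and counts as a hit. For the sulfur side we write S2-C1 at 1.79 Å at the reactant end of the path, then S2-C1 at 2.21 Å at the transition state. The forecast of 2.35 Å for S2-C1 is 0.14 Å longer than the calculated value and counts as a hit. Even so, the guess that S2-C1 would be the more stretched bond does not hold: C6-O3 has lengthened more.

For the look of the saddle point, by bond order is meant the Wiberg bond order in the IAO basis, by charge the IAO charge, at B3LYP-D3(BJ)/def2-SVP. For the sulfur atom we write a charge of 0.35 e on S2 at the reactant end of the path, then a charge of 0.11 e on S2 at the transition state. Beside it we put a charge of -0.30 e on O3 at the reactant end of the path, then a charge of -0.43 e on O3 at the transition state. Among the bonds that stay, we write down a bond order of 2.21 for C6-N4 and a bond order of 1.55 for C1-O3. In the two breaking bonds, the bond order of C6-O3 at the transition state, 0.27, is smaller than that of S2-C1, 0.51. Put as progress, C6-O3 stands at 74% of its change in bond order at the transition state, and S2-C1 stands at 51% of its change in bond order. On average the two breaking bonds stand at 62% of their change in bond order. The blind forecast that the transition state would be central does not hold: the transition state is late.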